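How high is the barrier for this step, and how long are the two changing bonds at the saddle point?

Let us begin with what the forecaster could see, and what it could not. The forecaster saw the structures and the bonds that change; it saw no number of the calculation. Here is the step as drawn: `o1cc(C(=O)OCC)c2c(Cl)[c:4]([O-:8])c(CN(C)C)cc12.[CH3:7][Cl:1]>>o1c2cc([c:4](c(c2c(c1)C(OCC)=O)Cl)[O:8][CH3:7])CN(C)C.[Cl-:1]`. In kind, the step is a substitution of halide by an aryloxide.

Read the labels with me. In the substrate, O8 carries the negative charge and is bonded to the ring carbon C4. A chlorine stands on one neighbour of C4, and a dimethylaminomethyl group stands on the other. The ester group stands on a five-membered ring that holds one oxygen and is fused to a six-membered ring. In the chloromethane, C7 is bonded to three hydrogens and to Cl1. Between the two sides, O8-C7 forms and C7-Cl1 breaks.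

What could one reason from that alone? The forecaster pictured O8 attacking C7 from the back side. It reasoned, mistakenly, that the charge on O8 would be spread through both rings and into the ester group; resonance carries that charge only onto the ortho and para carbons of the benzene ring. The forecaster thought the ring chlorine would pull further charge off O8. It judged that the dimethylaminomethyl group should have no great effect on the barrier. The forecaster concluded that O8 should be a weak nucleophile. The barrier should then lie a little above that of a plain phenoxide. The forecaster expected O8-C7 and C7-Cl1 to be stretched beyond their normal lengths at the saddle point. The forecaster reasoned that a weak nucleophile would need somewhat more stretching of C7-Cl1.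

Now to the calculation. Both geometries and energies come from the neural network potential OrbMol v2. A word on the energies: the scale is gas-phase electronic energy, from the two partners' complex, save where noted. The calculated step has a barrier of 17.6 kcal/mol, and the blind guess of 21.0 kcal/mol for the barrier proved 3.4 kcal/mol too high. The path started from one starting conformer.

Next comes the bonding at the saddle point. For this, Wiberg bond orders and charges were taken from GFN2-xTB. The calculation places a bond order of 0.38 for O8-C7 at the saddle beside a bond order of 0.48 for C7-Cl1. The ring bond to the oxygen stands at a bond order of 1.29 for C4-O8. As for the charge, the substrate has given up charge at the saddle point, and the chloromethane has taken up charge at the transition state.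

Now the lengths you asked about, beginning with the bond that forms. The product has O8-C7 measuring 1.44 Å at the product end of the path. The saddle point shows O8-C7 of length 1.97 Å at the saddle, and the forecast of 1.95 Å for O8-C7 lay 0.02 Å too short.

Now the other bond. The reactant has C7-Cl1 measuring 1.81 Å at the path's reactant end. The saddle point shows a C7-Cl1 distance of 2.28 Å at the saddle, and the forecast of 2.21 Å for C7-Cl1 came out 0.07 Å too short. The potential approximates ωB97M-V in def2-TZVPD.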